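In `c1coc([C:3](/[CH:5]=[CH:6]/CCC[CH:1]=[CH2:4])=[CH2:2])n1>>c1coc([C:3]2=[CH:5][C@@H:6]3CCC[C@H:1]3[CH2:4][CH2:2]2)n1`, the bonds that have to be made are C6-C1 and C2-C4, each between two carbons that share no bond in the reactant. The step drawn here, read from left to right, is an intramolecular Diels-Alder reaction. As drawn, the step breaks no bond outright, and the remaining changes are changes of bond order. C3-C2, C6-C5 and C1-C4 each drop to a single bond, and C5-C3 rises to a double bond. The reactant is an open chain. Its diene runs over C2, C3, C5 and C6, and three methylene groups link C6 to C1, the inner carbon of a terminal alkene whose outer carbon is C4. The product is bicyclic, a six-membered carbocycle fused to a five-membered one. C2 and C4 are methylene ends in the reactant and adjacent methylene groups in the product. C3 carries an oxazole ring, bonded through the carbon between its oxygen and nitrogen, and C5 bears one hydrogen. C6 and C1 are the two fusion carbons, each with one hydrogen and each drawn as a stereocentre. Both levels are run on one set of geometries, from B3LYP-D3(BJ)/def2-SVP; reaction energies are differences between the reactant and the product, each at its lowest located minimum; electronic energies in the gas phase are used throughout. This step's reaction energy is -36.5 kcal/mol at M06-2X/def2-TZVP and -39.5 kcal/mol at ωB97M-V/def2-TZVP, a shift of -3.0 kcal/mol. Within the class, over 360 counted steps, the shift has its median at -3.2 kcal/mol; -4.0 kcal/mol to -2.5 kcal/mol holds eight of ten; this step, one of those counted, lies inside that span. For a further step of this class, take 3.2 kcal/mol off the value at M06-2X/def2-TZVP, and the result estimates that step's reaction energy at ωB97M-V/def2-TZVP, usually to within 0.8 kcal/mol, as far as that span reaches from the median; the margin is on the shift between the two levels alone, not on how accurate either level is. For this step the rule yields -36.5 kcal/mol less 3.2 kcal/mol, that is -39.7 kcal/mol, against -39.5 kcal/mol at ωB97M-V/def2-TZVP; the difference, 0.2 kcal/mol, is inside the margin.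

How often such an estimate holds was counted on some computed cases of the class; for further cases it may hold less often.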